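`[H]/N=[C:5](\N)[CH2:7][C:9](=[O:1])[NH2:6]`

Which bonds have to be made and broken, among C5-N6, C7-C5 and C9-N6, in `[H]/N=[C:5](\N)[CH2:7][C:9](=[O:1])[NH2:6]>>[O:1]=[C:9]=[CH2:7].N=[C:5](N)[NH2:6]`? The steps classed with this one are steps that start from one molecule, taken from two public data sets and computed anew; they share one pattern of bonds with it: a carbon-nitrogen bond forms, a carbon-carbon bond breaks, a carbon-nitrogen bond breaks and a carbon-carbon single bond becomes a double bond. In the steps of one class the same bonds change and the same ones share an atom; the members have at most 10 non-hydrogen atoms.

Start with what you have on the left: one molecule, a chain of three carbons. At one end stands C5, an amidine carbon: it carries a doubly bonded imine nitrogen and a singly bonded amino nitrogen. At the other end stands C9, an amide carbon: it carries the carbonyl oxygen O1 and the amino nitrogen N6. Between them stands C7, a methylene carbon bonded to both. What happens to N6? C9-N6 breaks and C5-N6 forms, which hands that nitrogen across from one end of the chain to the other. And what happens to C7? C7-C5 breaks, and C7-C9 rises to a double bond. Where does a ring come in? At the saddle point, C5, C7, C9 and N6 form a ring of four atoms, and O1 lies outside it. On the right you have two molecules: ketene, whose C9 now bears two atoms, C7 and O1, and guanidine, whose C5 now bears three nitrogens, N6 among them.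

Gas phase, electronic energies, barriers from the minimum at the reactant end of the path; the geometries come from B3LYP-D3(BJ)/def2-SVP. This step's barrier reads 86.1 kcal/mol at B3LYP-D3(BJ)/def2-SVP and 87.4 kcal/mol at ωB97M-V/def2-TZVP, a move by +1.3 kcal/mol. Its class, 419 steps computed alike, has a median of +3.8 kcal/mol for that change, with eight of ten from +0.7 kcal/mol to +7.7 kcal/mol: this step lies inside that span. A median move of +3.8 kcal/mol is less than the scatter around it: the allowance counts for more than the median; for a next step computed alike expect the barrier at ωB97M-V/def2-TZVP within 3.9 kcal/mol of its barrier at B3LYP-D3(BJ)/def2-SVP plus the class's median: of the steps counted, eight of ten or more bear that out. Left as it stands, this step's 86.1 kcal/mol at B3LYP-D3(BJ)/def2-SVP lies 1.3 kcal/mol from its barrier at ωB97M-V/def2-TZVP; with the median added the sum reads 89.9 kcal/mol and misses by 2.5 kcal/mol: within the allowance; here the barrier at B3LYP-D3(BJ)/def2-SVP taken as it is lies nearer than the sum. This step is itself among the 419 steps counted.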